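What does the step `C[NH:2][CH3:1].N/[N:6]=[CH:3]\O>>C[NH:2][CH:3](O)[N:6](N)[CH3:1]` do to its reacting atoms, and what barrier belongs to it? The amine `C[NH:2][CH3:1]` is dimethylamine: N2 carries one hydrogen and two methyl groups, and C1 is the carbon of one of these methyl groups. The other reactant, `N/[N:6]=[CH:3]\O`, has a double bond between C3 and N6; C3 carries a hydroxy group and one hydrogen, and N6 carries an amino group. The steps of its class are taken from two public data sets and computed anew: those in which the same pattern of bonds between the same elements forms, breaks and changes in order.

Four atoms take part in the changes: C1, N2, C3 and N6. Two bonds form and one breaks. N2-C3 forms, joining the amine nitrogen to the carbon that carries the hydroxy group. C1-N6 forms, joining the methyl carbon to the nitrogen that carries the amino group. C1-N2 breaks, so the methyl group of C1 passes from one nitrogen to the other in the same step. C3-N6 drops to a single bond. The other methyl group and the hydrogen on N2 stay in place, as do the hydroxy group and the hydrogen on C3 and the amino group on N6. Neither reactant carries a formal charge, and neither does the product. At the saddle point the reacting atoms form a ring of four atoms, in the sequence C1, N2, C3, N6. The product `C[NH:2][CH:3](O)[N:6]([CH3:1])N` has N2-C3 and C1-N6 as its new bonds: C3 now bears two nitrogens beside its hydroxy group and hydrogen, and N6 now bears the methyl group of C1 beside its amino group and C3.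

Both barriers are electronic energies in the gas phase, counted from the separated molecules, on geometries from B3LYP-D3(BJ)/def2-SVP. This step's barrier reads 74.3 kcal/mol at B3LYP/def2-SVP and 68.2 kcal/mol at B3LYP-D3(BJ)/def2-SVP, a move by -6.1 kcal/mol. Of its class 106 steps are computed alike: for them that move has a median of -6.7 kcal/mol, and eight of ten lie between -8.1 kcal/mol and -5.1 kcal/mol: this step lies inside that span. What to allow for on a next step of this class computed alike: 1.6 kcal/mol around the barrier at B3LYP/def2-SVP with the class's median added, as in eight of ten or more of these steps. On this step itself 74.3 kcal/mol with the median added gives 67.6 kcal/mol, 0.6 kcal/mol from the 68.2 kcal/mol at B3LYP-D3(BJ)/def2-SVP: within that allowance; without the median added the miss is 6.1 kcal/mol; this step is itself among the 106 steps counted.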